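`Fc1cc(F)cc([C:5]2(c3cc(F)cc(F)c3)[N:9]=[N:8][CH2:4][S:2]2)c1`

What has to be made and broken here? Look for C4-N8, N9-C5 and C4-S2 in the reaction as drawn: `Fc1cc(F)cc([C:5]2(c3cc(F)cc(F)c3)[N:9]=[N:8][CH2:4][S:2]2)c1>>Fc1cc(F)cc([C-:5](c2cc(F)cc(F)c2)[S+:2]=[CH2:4])c1.[N:9]#[N:8]`. The step drawn here, read from left to right, is a loss of dinitrogen from a 2,5-dihydro-1,3,4-thiadiazole to a reactive thiocarbonyl ylide, which goes on to a thiirane in the Barton-Kellogg olefination. Start on the left, with `Fc1cc(F)cc([C:5]2(c3cc(F)cc(F)c3)[N:9]=[N:8][CH2:4][S:2]2)c1`. What is this molecule? It holds a ring of five atoms: C5, N9, N8, C4 and S2. N9 and N8 are joined by a double bond, N8 is bonded to C4, and N9 to C5. S2 is bonded to both C4 and C5. C4 is a methylene carbon with two hydrogens. C5 has no hydrogen: beyond N9 and S2 it carries two phenyl rings, and each of those bears two fluorine atoms, both meta to C5. Neither nitrogen carries a hydrogen, and no atom of the reactant bears a formal charge. Now, what changes at the reacting atoms? C4-N8 breaks. N9-C5 breaks. N8-N9 rises to a triple bond, and N8 and N9 leave as `N#N`. What remains of the ring is an open chain, `[CH2:4]=[S+:2][C-:5](c1cc(F)cc(F)c1)c1cc(F)cc(F)c1`. What is new in it? C4-S2 rises to a double bond, S2 bears a formal positive charge, and C5 bears a formal negative charge beside its two fluorinated phenyl rings. The two charged atoms, S2 and C5, are neighbours. B3LYP-D3(BJ)/def2-SVP for energies, geometries and harmonic frequencies alike, an ideal gas at 298.15 K and 1 atm; in this class one molecule passes through the saddle point, and barriers count from the reactant at its lowest located minimum. Three terms lead from the electronic barrier to the free energy of activation: zero-point energy, thermal enthalpy, and minus the temperature times the entropy, each as a change. This step has an electronic barrier of 19.6 kcal/mol; in free energy it stands at 17.7 kcal/mol: a correction of -1.9 kcal/mol. The corrections of 36 counted steps of the class have a median of -2.4 kcal/mol; four fifths lie from -3.5 kcal/mol to -1.8 kcal/mol; the step told here lies inside that range. Expect a further step's barrier in free energy to be its electronic barrier less 2.4 kcal/mol, with a margin of 1.1 kcal/mol, as in at least four of five counted steps of the class. Here: 17.2 kcal/mol with the median correction, 17.7 kcal/mol by the calculation: 0.5 kcal/mol apart, inside the margin.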